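`C[S@@:4]([CH2:9][C:7](Cl)=[CH2:1])=[N:3]C(=O)c1c(F)c(F)c(F)c(F)c1F`

All right, the structures. S4 carries a methyl group, the methylene carbon C9 and N3. N3 carries a carbonyl group, and the carbonyl carbon bears a benzene ring with five fluorine atoms. C9 is joined to C7. C7 bears a chlorine atom and a double bond to the methylene end C1. So the sulfur holds the chain at C9, and the other end of that chain is C1. The reaction as drawn is `C[S@@:4]([CH2:9][C:7](Cl)=[CH2:1])=[N:3]C(=O)c1c(F)c(F)c(F)c(F)c1F>>C[S:4][N:3](C(=O)c1c(F)c(F)c(F)c(F)c1F)[CH2:1][C:7](Cl)=[CH2:9]`.

The step drawn here, read from left to right, is a [2,3] rearrangement of an allyl sulfilimine to an N-allyl sulfenamide.

Now I compare the two sides atom by atom. N3 gains C1 as a neighbour. S4 keeps its methyl group, stays joined to N3 and gives up C9. The chlorine stays on C7. C1-N3 forms. C9-S4 breaks. C1-C7 drops to a single bond. C7-C9 rises to a double bond. N3-S4 drops to a single bond. That is all I can read off the drawing. What is open is the path: where the transition state lies, and how C1-N3 and C9-S4 share out their change.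

I fix my terms. Here the level is B3LYP-D3(BJ)/def2-SVP in the gas phase, energies are told in electronic energy and a barrier is measured from the minimum at the reactant end of the path, save where something else is named. By bond order is meant the Wiberg bond order in the IAO basis.

I take C1 and N3, then C9 and S4, and follow them along the path. 50% into the stretch of the path in which the bonds change, the electronic energy at B3LYP-D3(BJ)/def2-SVP in the gas phase stands at 11.9 kcal/mol above the minimum at the reactant end of the path; C1-N3 is 2.29 Å long (bond order 0.25), C9-S4 is 2.31 Å long (0.48).

Where does the transition state lie? The transition state lies at 51% of the stretch of the path in which the bonds change. How high is it? The climb comes out as a barrier of 11.8 kcal/mol in electronic energy above the minimum at the reactant end of the path at B3LYP-D3(BJ)/def2-SVP in the gas phase. Beside it stands a barrier of 23.2 kcal/mol in electronic energy above the minimum at the reactant end of the path at ωB97M-V/def2-TZVP//B3LYP-D3(BJ)/def2-SVP in the gas phase.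

Is this transition state early or late? Early or late is judged here by the bond orders: on average the two forming and breaking bonds have come 37% of their way at the transition state (early under 40%, late over 60%), which makes it early; the place on the way, in per cent of the stretch, is a second measure. Which of the two bonds has come further there? C9-S4 is further along than C1-N3 at the transition state.

Do C1-N3 and C9-S4 change together or one after the other? Along the path C1-N3 lags behind C9-S4. By what point has each bond made half of its change? C9-S4 has made half of its change by 52% of the stretch of the path in which the bonds change, and C1-N3 has made half of its change by 67% of that stretch. Along the path the bonds change in one stage.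

Now C1-N3 and C9-S4 once more. 100% into the stretch of the path in which the bonds change, the electronic energy at B3LYP-D3(BJ)/def2-SVP in the gas phase stands at 13.4 kcal/mol below the minimum at the reactant end of the path; C1-N3 is 1.52 Å long (bond order 0.93), C9-S4 is 2.83 Å long (0.04). The point at 100% of that stretch is not the path's end: its energy stands 14.4 kcal/mol above the minimum at the product end of the path. The calculation gives a reaction energy of -27.8 kcal/mol in electronic energy between the minima at the two ends of the path at B3LYP-D3(BJ)/def2-SVP in the gas phase. Oxidised sulfur needs a larger basis than def2-SVP. This step's reaction energy is better taken from ωB97M-V/def2-TZVP, which on the same geometries gives -19.4 kcal/mol.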